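`[CoH:6]<-1(<-[P:3](C)(C)C)(<-[C-]#[O+])(<-[C-:2]#[O+])<-[CH:1](=[CH2:5]1)CCCCCC#CC#C/C(O)=C\C(=O)C`

Look first at what stays put: the long tail on C1, a saturated chain that runs into a diyne and ends in an enol ketone, comes through this step untouched, and for our purposes it is a passenger. Here is the step: `[CoH:6]<-1(<-[P:3](C)(C)C)(<-[C-]#[O+])(<-[C-:2]#[O+])<-[CH:1](=[CH2:5]1)CCCCCC#CC#C/C(O)=C\C(=O)C>>[Co:6](<-[C-]#[O+])(<-[C-:2]#[O+])(<-[P:3](C)(C)C)[CH2:5][CH2:1]CCCCCC#CC#C/C(=C\C(C)=O)O`. What happens here is a hydride shift from cobalt to the inner carbon of a bound alkene. In the starting complex Co6 bears trimethylphosphine and two carbon monoxide ligands. The metal also holds H6 and, side-on, the alkene C1-C5, where C5 is the terminal methylene and C1 carries the tail. C1-H6 forms, and Co6-H6 and Co6-C1 pass into an agostic contact. The end drawing shows an alkyl on cobalt, with C5 bonded to Co6 and C1 as the carbon that bears the tail. It is not drawn, but at the end H6 and C1 are still held by Co6, an agostic contact.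

The drawing leaves plenty open, and I put it to you as questions. Does the alkene sit ready for H6 at the start? How do the ligands sit around Co6 at each end? How far along is the hydrogen transfer at the transition state? What becomes of the C1-C5 bond, and of the new tie from C5 to cobalt? Do the ligands that stay on the metal feel any of this? What does the climb cost, and how much of it stays on the books?

The origin of the energies and geometries is OrbMol v2 (a neural network potential); OrbMol v2 aims to copy ωB97M-V/def2-TZVPD, and a small network taught at this level on like steps corrected energies and geometries alike. Take the surroundings of the metal first. At the start the alkene is already lined up with the bond from Co6 to H6. The angle C5-Co6-H6 is 87° in the transition state. At the start P3 stands opposite H6 on Co6, and at the end it still stands opposite H6. Now follow the moving hydrogen. At the transition state C1-H6 is 1.60 Å, after the step 1.26 Å. Co6-H6 measures 1.49 Å in the transition state, against 1.48 Å before the step and 1.60 Å after the step. Turn to the carbons of the former alkene. Before the step Co6-C1 is 2.23 Å, at the transition state 2.15 Å, after the step 2.15 Å. C1-C5 passes from 1.36 Å before the step to 1.40 Å at the saddle point and to 1.46 Å after the step. Co6-C5 runs from 2.07 Å at the saddle to 1.98 Å after the step. The ligands that stay on the metal come next. Co6-P3 measures 2.15 Å at the saddle, against 2.18 Å before the step and 2.13 Å after the step. Before the step Co6-C2 is 1.76 Å, at the transition state 1.77 Å, after the step 1.81 Å.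

That leaves the energies. Barriers are counted from the starting minimum, as gas-phase electronic energy. Going forward, the step takes a climb of 3.2 kcal/mol to the saddle point. The path was followed from a single initial conformer. The step ends 2.0 kcal/mol above its start. That leaves the step with a return barrier of 1.2 kcal/mol. In one direction, forward or back, the barrier is near the error of the method. Some notes for whoever picks this up. Zero-point energy is missing from the electronic energies, and a hydrogen moves in this step. All three points were computed as singlets. One arrangement of the ligands was computed. No other reactive group of the molecule was tried. Only this step of the cycle was calculated. The calculation did not choose which carbon ends on cobalt; the drawing set it.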